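`O=[S@:4]1[O:1][CH2:6][CH:3]=[CH:9][C@@H:5]1c1ccccc1Cl`

Two bonds have to break here, C5-S4 and C6-O1. Both belong to one ring: in the reactant, S4, O1, C6, C3, C9 and C5 close a six-membered ring. C5 carries the chlorophenyl group, with its chlorine on the ring carbon next to the point of attachment. S4 carries a second oxygen besides O1, and a double bond joins C3 and C9.

The step as drawn is `O=[S@:4]1[O:1][CH2:6][CH:3]=[CH:9][C@@H:5]1c1ccccc1Cl>>O=[S:4]=[O:1].Clc1ccccc1/[CH:5]=[CH:9]/[CH:3]=[CH2:6]`. The step drawn here, read from left to right, is a retro-hetero-Diels-Alder loss of sulfur dioxide from a sultine to a diene.

Read across the arrow, S4 leaves with both its oxygens, O1 among them, and the four carbons C5, C9, C3 and C6 stay joined in a chain that carries the chlorophenyl group on C5 and ends in a methylene group at C6. Within that chain C5-C9 rises to a double bond, C3-C6 rises to a double bond, and C9-C3 drops to a single bond. O1-S4 rises to a double bond in the sulfur dioxide. What stays open is what this change costs and where along the path the highest point stands.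

Energies and bond orders come next, and two conventions go with them. Here, energies are given in electronic energy at B3LYP-D3(BJ)/def2-SVP in the gas phase, unless something else is named, and a barrier is counted from the minimum at the reactant end of the path. Also, by bond order is meant the Wiberg bond order in the IAO basis, by charge the IAO charge.

The atoms to watch along the path are those of the breaking bonds: C5 and S4, C6 and O1. In the calculation, at 27% of the stretch of the path in which the bonds change the electronic energy at B3LYP-D3(BJ)/def2-SVP in the gas phase is 10.8 kcal/mol above the minimum at the reactant end of the path, with C5-S4 at 2.31 Å (bond order 0.50), C6-O1 at 1.65 Å (0.74).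

Where does the transition state lie? The transition state lies at 43% of the stretch of the path in which the bonds change.

How high does the path stand at that point? The climb comes out as a barrier of 16.1 kcal/mol in electronic energy above the minimum at the reactant end of the path at B3LYP-D3(BJ)/def2-SVP in the gas phase. Beside it stands a barrier of 22.8 kcal/mol in electronic energy above the minimum at the reactant end of the path at ωB97M-V/def2-TZVP//B3LYP-D3(BJ)/def2-SVP in the gas phase.

How far have the two breaking bonds changed at the transition state? The two breaking bonds have made 55% of their change in bond order at the transition state, on average: by that measure (under 40% early, over 60% late) it is central; where it lies on the way, in per cent of the stretch, is another measure. Seen over its length, the path has a single stage.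

Past the transition state, the bonds to read are again C5-S4 and C6-O1. Here the calculation has it that at 50% of the stretch of the path in which the bonds change the electronic energy at B3LYP-D3(BJ)/def2-SVP in the gas phase is 15.3 kcal/mol above the minimum at the reactant end of the path, with C5-S4 at 2.45 Å (bond order 0.27), C6-O1 at 2.04 Å (0.31). At 50% of that stretch the path is not yet at its end: the energy there lies 11.2 kcal/mol above the minimum at the product end of the path. The calculation finds a reaction energy in electronic energy between the minima at the two ends of the path at B3LYP-D3(BJ)/def2-SVP in the gas phase that comes to 4.1 kcal/mol.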